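Start with what is drawn. The nitrone `[CH2:1]=[N+:6]([O-:4])CC` has an unsubstituted methylene carbon, C1, doubly bonded to N6. That nitrogen carries a formal positive charge, an ethyl group and the negatively charged O4. The partner `[CH:7]1=[CH:2]C1` is a ring of three carbons whose double bond joins C2 and C7, each bearing one hydrogen, with a methylene group as the third member.

Which bonds must change? C1-C2 forms and O4-C7 forms, in the same step. The double bond C1-N6 drops to a single bond, and so does C2-C7. The product `CCN1C[C@@H]2C[C@@H]2O1` holds a new ring of five atoms fused to the surviving ring of three. At the exo transition state the reacting atoms form a ring of five.

How high would one put the barrier from the structures alone? The forecaster reasoned that the open methylene end should make the dipole reactive. It reasoned that the small unsaturated ring would need little distortion to reach the saddle point, so that the climb should be smaller than for an ordinary alkene. For the reaction energy, the forecaster argued that trading two pi bonds for two sigma bonds should already release energy, and that saturating the small ring would add further driving force.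

Energies need a convention: what follows is electronic energy at ωB97M-V/def2-TZVP on geometries from B3LYP-D3(BJ)/def2-SVP in the gas phase wherever nothing else is named, with each barrier counted from the separated molecules.

With that zero, the saddle point stands at a barrier of 5.9 kcal/mol in electronic energy above the separated molecules at ωB97M-V/def2-TZVP//B3LYP-D3(BJ)/def2-SVP in the gas phase. The blind forecast of 8.0 kcal/mol for the barrier in electronic energy above the separated molecules at ωB97M-V/def2-TZVP//B3LYP-D3(BJ)/def2-SVP in the gas phase came out 2.1 kcal/mol too high.

The product side comes out with a -58.9 kcal/mol reaction energy in electronic energy between the separate, relaxed molecules of the two sides at ωB97M-V/def2-TZVP//B3LYP-D3(BJ)/def2-SVP in the gas phase. As to that quantity, the blind forecast of -48.0 kcal/mol for the reaction energy in electronic energy between the separate, relaxed molecules of the two sides at ωB97M-V/def2-TZVP//B3LYP-D3(BJ)/def2-SVP in the gas phase came out 10.9 kcal/mol too high.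

What if the count starts elsewhere? The two partners form a complex on their way in, and from there the calculation finds a barrier of 8.0 kcal/mol in electronic energy above the complex of the two partners at ωB97M-V/def2-TZVP//B3LYP-D3(BJ)/def2-SVP in the gas phase.

How do the two zeros lie at the geometry's own level? There, counted from the complex of the two partners the barrier in electronic energy at B3LYP-D3(BJ)/def2-SVP in the gas phase is 3.6 kcal/mol higher than counted from the separated molecules. One caution: in a basis of this size each partner borrows the other's basis functions once the two are close, which lowers the complex and the transition state by a few kcal/mol against the separated molecules (basis-set superposition).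

What do other levels give on the same geometries? Side by side, the barrier in electronic energy above the separated molecules in the gas phase, always with the saddle point and the minima on both sides as optimised at B3LYP-D3(BJ)/def2-SVP, comes to 1.6 kcal/mol at B3LYP-D3(BJ)/def2-SVP, 5.2 kcal/mol at M06-2X/6-311+G(d,p), 0.5 kcal/mol at PBE0-D3(BJ)/def2-SVP, 7.4 kcal/mol at ωB97X-D/def2-TZVP and 5.9 kcal/mol at ωB97M-V/def2-TZVP.

Each can be set against the geometry's own level. For one, going from B3LYP-D3(BJ)/def2-SVP to M06-2X/6-311+G(d,p)//B3LYP-D3(BJ)/def2-SVP, in electronic energy in the gas phase, raises the barrier, counted from the separated molecules, by 3.6 kcal/mol. For another, going from B3LYP-D3(BJ)/def2-SVP to PBE0-D3(BJ)/def2-SVP//B3LYP-D3(BJ)/def2-SVP, in electronic energy in the gas phase, lowers the barrier, counted from the separated molecules, by 1.1 kcal/mol. Finally, going from B3LYP-D3(BJ)/def2-SVP to ωB97X-D/def2-TZVP//B3LYP-D3(BJ)/def2-SVP, in electronic energy in the gas phase, raises the barrier, counted from the separated molecules, by 5.7 kcal/mol.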